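In `CC(C)(C)C[CH2:9][C:4](=O)[CH:8]=[N+:5]=[N-:3]>>CC(C)(C)C[CH2:9][CH:8]=[C:4]=O.[N:5]#[N:3]`, the bond C9-C8 has to form. The bonds C9-C4 and C8-N5 have to break. The step drawn here, read from left to right, is a Wolff rearrangement.

What is the starting molecule? `CC(C)(C)C[CH2:9][C:4](=O)[CH:8]=[N+:5]=[N-:3]` is a ketone with a diazo group on one side of its carbonyl carbon. C4 is that carbonyl carbon, and it is bonded to its oxygen, to C9 and to C8. C8 carries one hydrogen and is joined by a double bond to N5. N5 bears the positive formal charge and is joined by a double bond to N3, which bears the negative formal charge. The molecule as a whole is neutral.

What sits on the other side of C4? C9 is a methylene carbon. Its chain runs through a second methylene group to a tert-butyl group, and no bond of that chain beyond C9 stands among those that change.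

Which carbon-carbon bonds are exchanged? C9-C8 forms, a new carbon-carbon bond. C9-C4 breaks. C9 stays with its chain, and its point of attachment passes from the carbonyl carbon to the diazo carbon.

What becomes of the nitrogen atoms? C8-N5 breaks. N5 and N3 leave as `[N:5]#[N:3]`, and N5-N3 rises to a triple bond. The two formal charges are absent from both products as drawn.

What is new in the organic product? `CC(C)(C)C[CH2:9][CH:8]=[C:4]=O` is a ketene. C4-C8 rises to a double bond. C4 now bears two double bonds, one to C8 and one to its oxygen, and C8 bears its hydrogen, C9 and that double bond.

Counted from the reactant at its lowest located minimum; in this class one molecule passes through the saddle point; all at B3LYP-D3(BJ)/def2-SVP, geometries and harmonic frequencies too, as an ideal gas at 298.15 K and 1 atm. Added here are the changes in zero-point energy and thermal enthalpy and the entropy term, which is minus the temperature times the change in entropy. In electronic energy 43.7 kcal/mol, in free energy 39.3 kcal/mol: this reaction's correction comes to -4.4 kcal/mol. By itself the entropy term is -1.6 kcal/mol: on one molecule's way to the saddle point, translation and nearly all rotation stay as they were. 104 reactions of the class are counted: their median correction is -4.9 kcal/mol, and four of five run from -5.6 kcal/mol to -3.6 kcal/mol; here it lies inside that range. Taking 4.9 kcal/mol off the electronic barrier of each of these reactions gave the one in free energy to within 1.3 kcal/mol in at least four cases in five: the margin to keep. Here: 43.7 kcal/mol less 4.9 kcal/mol leaves 38.8 kcal/mol, against 39.3 kcal/mol computed: 0.5 kcal/mol apart, inside the margin. B3LYP-D3(BJ)/def2-SVP puts this step's electronic barrier too high: on the same geometries ωB97M-V/def2-TZVP gives 33.5 kcal/mol.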